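Which bonds have to be made and broken in `COc1ccccc1[C:4](=[O:7])[CH2:8][B:6](C)C>>COc1ccccc1[C:4]([O:7][B:6](C)C)=[CH2:8]`? B6-O7 forms and B6-C8 breaks, and you can read both off the two sides of the arrow.

Take the left side. C4 is a carbonyl carbon: it carries the benzene ring, a double bond to O7 and a single bond to C8. C8 is a methylene carbon with two hydrogens, and its fourth bond goes to B6. B6 carries two methyl groups as well.

What about the ring? It has six carbons, and a methoxy group stands on the ring carbon next to the one that bears C4. Ring and methoxy group are drawn alike on both sides of the arrow.

Now the right side. O7 has two neighbours, C4 and B6, and C8 is a methylene end. What becomes of the two bonds between them? C8-C4 rises to a double bond. C4-O7 drops to a single bond.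

Count the changes: one bond forms, one breaks, two change their order. How many neighbours does boron have? Three on each side: two methyl carbons and C8 on the left, two methyl carbons and O7 on the right. Does a formal charge appear anywhere? Both structures are drawn neutral. Nothing is added and nothing leaves, so the two structures are isomers. The boron with its two methyl groups passes from one end of the chain O7, C4, C8 to the other.

You have four atoms to watch, then. How high is the saddle point between these two structures?

No structure was relaxed in a solvent: each number there rests on single points at the gas-phase geometries and is set against the gas phase; energies are electronic, at B3LYP-D3(BJ)/def2-SVP, the barrier counted from the minimum at the reactant end of the path; 0.5 kcal/mol or less counts as about the same. For this step the calculation finds a barrier of 7.3 kcal/mol in the gas phase. In the conductor-like model acetonitrile raises the barrier by 0.4 kcal/mol and toluene raises it by 0.2 kcal/mol: both count as about the same as in the gas phase. In SMD acetonitrile raises the barrier by 0.3 kcal/mol and toluene raises it by 0.3 kcal/mol: both count as about the same as in the gas phase. Which of the two continuum models is used, the conductor-like one or SMD, moves the barrier by no more than 0.5 kcal/mol for either solvent. The charges are IAO charges. The labelled atoms are C4, the carbon that carries the ring, O7, its oxygen, C8, the methylene carbon, and B6, the boron with its two methyl groups; at them B6-O7 forms, B6-C8 breaks, C8-C4 rises to a double bond and C4-O7 drops to a single bond. At the transition state the labelled atoms bear 0.11 e less charge, signs aside, than at the reactant end of the path. Of every 100 steps computed alike whose labelled atoms bear over 0.10 e less charge, signs aside, at the transition state, acetonitrile in the conductor-like model lowers the barrier in 31, leaves it about the same in 35 and raises it in 34: this step is one of the 35 with about the same barrier; in SMD acetonitrile leaves this step's barrier about the same.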